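I read the bonds off `O=[N+]([O-])[C:9]1=[CH:2]CCC1.CC(C)[C:5](=[O:6])[O:1][OH:7]>>O=[N+]([O-])[C@:9]12CCC[C@H:2]1[O:7]2.CC(C)[C:5]([OH:6])=[O:1]`: C9-O7, C2-O7 and H7-O6 form, O7-H7 and O7-O1 break. That makes three bonds to form and two to break.

The step drawn here, read from left to right, is an epoxidation of an alkene by a peracid (the Prilezhaev reaction).

I go through the partners one at a time. `O=[N+]([O-])[C:9]1=[CH:2]CCC1` is a ring of five atoms with a nitro group on one of its alkene carbons. That carbon is C9. Its neighbour across the double bond is C2, which carries one hydrogen. `CC(C)[C:5](=[O:6])[O:1][OH:7]` has an isopropyl group on C5. C5 is double-bonded to O6 and single-bonded to O1. O1 is joined to O7, and O7 carries H7.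

Now the other side. O7 ends up joined to both C9 and C2, and C9-C2 drops to a single bond. `O=[N+]([O-])[C@:9]12CCC[C@H:2]1[O:7]2` has a three-membered ring fused to the ring of five. The nitro group stays on C9. The second product is `CC(C)[C:5](=[O:1])[OH:6]`, the carboxylic acid. The former H7 is now bonded to O6, O1-C5 rises to a double bond, and C5-O6 drops to a single bond.

That is my inventory. What is open is the path between these two ends.

I fix my terms now. Unless something else is named, an energy here is an electronic energy at B3LYP-D3(BJ)/def2-SVP in the gas phase, and a barrier is counted from the complex of the two partners. By bond order is meant the Wiberg bond order in the IAO basis.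

Where does the transition state lie? The transition state comes at 39% of the stretch of the path in which the bonds change. I look at O7, its neighbours C9, C2, O1 and H7, and at O6. 39% of the way along the stretch of the path in which the bonds change the electronic energy at B3LYP-D3(BJ)/def2-SVP in the gas phase lies 23.8 kcal/mol above the complex of the two partners; C9-O7 measures 2.17 Å (bond order 0.26), C2-O7 measures 1.90 Å (0.40), H7-O6 measures 1.60 Å (0.16), O7-H7 measures 1.02 Å (0.70), O7-O1 measures 1.85 Å (0.50). For the climb, the calculation gives a barrier above the complex of the two partners, in electronic energy at B3LYP-D3(BJ)/def2-SVP in the gas phase that comes to 23.8 kcal/mol. Right beside it stands a barrier above the complex of the two partners, in electronic energy at ωB97M-V/def2-TZVP//B3LYP-D3(BJ)/def2-SVP in the gas phase that comes to 32.8 kcal/mol.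

How far have the bonds come at the transition state? Judged by how far the bond changes have come at the transition state, 29% on average (under 40% early, over 60% late), the transition state is early; the per cent of the stretch says where it lies on the way, which is another measure. Which of the two new bonds to O7 has come further there? C2-O7 is further along than C9-O7 at the transition state.

The path runs in one stage. I take that and turn to the sequence.

Do the bonds change together or one after the other? Along the path C2-O7 changes before C9-O7. How do O7-H7 and H7-O6 run against each other? Along the path H7-O6 and O7-H7 change together. And O7-O1 against O7-H7? Along the path O7-H7 lags behind O7-O1.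

I go on to H7 between O7 and O6, and to O1. 75% of the way along the stretch of the path in which the bonds change the electronic energy at B3LYP-D3(BJ)/def2-SVP in the gas phase lies 8.8 kcal/mol above the complex of the two partners; C9-O7 measures 1.88 Å (bond order 0.55), C2-O7 measures 1.53 Å (0.82), H7-O6 measures 1.39 Å (0.35), O7-H7 measures 1.16 Å (0.51), O7-O1 measures 2.17 Å (0.14). At 75% of that stretch the path is not yet at its end: the energy there lies 59.3 kcal/mol above the minimum at the product end of the path. The step comes with a -50.5 kcal/mol reaction energy between the minima at the two ends of the path, in electronic energy at B3LYP-D3(BJ)/def2-SVP in the gas phase.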